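We begin at the reactant end of the path, where every bond stands as the left-hand side draws it. The whole step goes on the board as `[CH2:1]=[N+:3]=[N-:9].[CH2:7]=[S:8]>>[CH2:1]1[N:3]=[N:9][CH2:7][S:8]1`. The step drawn here, read from left to right, is a 1,3-dipolar cycloaddition of a diazo compound to a thiocarbonyl group.

Let us read the structures slowly. On the left we have `[CH2:1]=[N+:3]=[N-:9]`, a chain of three heavy atoms. C1 is a carbon with two hydrogens, double-bonded to N3. N3 carries the formal positive charge and is double-bonded in turn to N9, which carries the formal negative charge and stands at the open end of the chain. The second molecule is `[CH2:7]=[S:8]`, with two heavy atoms: C7, a carbon with two hydrogens, double-bonded to S8.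

Now the right-hand side, `[CH2:1]1[N:3]=[N:9][CH2:7][S:8]1`. The atoms are closed into a five-membered ring that runs C1, N3, N9, C7, S8 and back to C1. Counting around it, we meet two carbons, two nitrogens and one sulfur. S8 stands between C1 and C7, N9 is joined to C7, and C1 and C7 each keep their two hydrogens. The formal charges are gone.

Setting the two sides against each other, two bonds form: C1-S8 and N9-C7. Each end of the chain takes one atom of the pair C7 and S8. C1-N3 drops to a single bond, and S8-C7 drops to a single bond.

We take what is open as the path brings it up, and for that we put our conventions on the board: unless something else is named, an energy here is an electronic energy at B3LYP-D3(BJ)/def2-SVP in the gas phase, and a barrier is counted from the complex of the two partners. By bond order is meant the Wiberg bond order in the IAO basis.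

We put our eyes on C1-S8 and N9-C7. 26% into the stretch of the path in which the bonds change, the electronic energy at B3LYP-D3(BJ)/def2-SVP in the gas phase stands at 3.1 kcal/mol above the complex of the two partners; C1-S8 is 2.57 Å long (bond order 0.24), N9-C7 is 2.38 Å long (0.22).

Where, in the making of C1-S8 and N9-C7, does the transition state lie? The transition state lies at 35% of the stretch of the path in which the bonds change.

How high is the barrier on the way to the ring through C1, S8, C7 and N9? The calculation finds a barrier in electronic energy above the complex of the two partners at B3LYP-D3(BJ)/def2-SVP in the gas phase that comes to 3.5 kcal/mol. Beside it stands a barrier in electronic energy above the complex of the two partners at ωB97M-V/def2-TZVP//B3LYP-D3(BJ)/def2-SVP in the gas phase that comes to 4.1 kcal/mol.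

How far have C1-S8 and N9-C7 come at the transition state? The two forming bonds have made 27% of their change in bond order at the transition state, on average: by that measure (under 40% early, over 60% late) it is early; where it lies on the way, in per cent of the stretch, is another measure. The path runs in one stage.

Now we return to C1-S8 and N9-C7 at a new point on the path. 76% into the stretch of the path in which the bonds change, the electronic energy at B3LYP-D3(BJ)/def2-SVP in the gas phase stands at 11.4 kcal/mol below the complex of the two partners; C1-S8 is 2.12 Å long (bond order 0.78), N9-C7 is 1.83 Å long (0.76). At 76% of that stretch the path is not yet at its end: the energy there lies 18.3 kcal/mol above the minimum at the product end of the path. The calculation gives a -29.7 kcal/mol reaction energy in electronic energy between the minima at the two ends of the path at B3LYP-D3(BJ)/def2-SVP in the gas phase. For steps of this kind the more reliable ωB97M-V/def2-TZVP puts the reaction energy about 8 kcal/mol lower than B3LYP-D3(BJ)/def2-SVP does, which would make it about -38 kcal/mol for this step.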